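The bonds that have to be made and broken are read off the labels of `FC(F)(F)[C:4]#[N+:2][S-:1].C1C[C:7](=[O:3])CCO1>>FC(F)(F)[C:4]1=[N:2][S:1][C:7]2(CCOCC2)[O:3]1`. The step drawn here, read from left to right, is a 1,3-dipolar cycloaddition of a nitrile sulfide to a carbonyl group. The nitrile sulfide `FC(F)(F)[C:4]#[N+:2][S-:1]` offers a chain of three reacting atoms: C4, N2 and S1. C4 carries the trifluoromethyl group and is triply bonded to N2; N2 bears a formal positive charge and is singly bonded to S1, the terminal atom, which bears a formal negative charge. The ketone `C1C[C:7](=[O:3])CCO1` is a six-membered ring of five carbon atoms and one oxygen atom. C7 is its carbonyl carbon, double-bonded to O3, with a methylene group on each side, and two methylene groups on either side separate C7 from the ring oxygen. Two bonds form, each joining an end of the chain to an end of the carbonyl group: C4-O3 and S1-C7. Nothing breaks outright. C4-N2 drops from a triple to a double bond, and O3-C7 drops to a single bond. The trifluoromethyl group, the methylene groups and the ring oxygen stay as drawn. In the product `FC(F)(F)[C:4]1=[N:2][S:1][C:7]2(CCOCC2)[O:3]1` a new five-membered ring runs through C4, N2, S1, C7 and O3, and both formal charges are gone. C4 now bears the trifluoromethyl group, O3 and a double bond to N2. C7 bears O3, S1 and its two methylene groups, and it is the spiro centre shared by the new ring and the six-membered ring. Both barriers are electronic energies in the gas phase, counted from the separated molecules, on geometries from B3LYP-D3(BJ)/def2-SVP. The barrier of this step: 3.8 kcal/mol at B3LYP-D3(BJ)/def2-SVP; 6.3 kcal/mol at ωB97M-V/def2-TZVP; the move, +2.5 kcal/mol. Over 44 steps of the class, computed alike, that change has a median of +2.9 kcal/mol; its middle eight tenths run from +2.0 kcal/mol to +4.1 kcal/mol: this step lies inside that span. A next step of this class computed alike: its barrier at B3LYP-D3(BJ)/def2-SVP plus the class's median, give or take 1.2 kcal/mol, is what to expect at ωB97M-V/def2-TZVP: it held in eight of ten or more of these steps. This step's own sum, 6.7 kcal/mol, misses its barrier at ωB97M-V/def2-TZVP by 0.4 kcal/mol: within the allowance; with nothing added the two barriers lie 2.5 kcal/mol apart; this step is itself among the 44 steps counted.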